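`C/[N:5]=[C:2](\C)[O:9][c:8]1cccc(-c2ccco2)c1`

The bonds at stake are C8-N5 and C8-O9, in this step: `C/[N:5]=[C:2](\C)[O:9][c:8]1cccc(-c2ccco2)c1>>C[N:5]([C:2](C)=[O:9])[c:8]1cccc(-c2ccco2)c1`.

The step drawn here, read from left to right, is a Chapman rearrangement.

What is the molecule on the left? It is an imidate. Its central carbon C2 carries a methyl group, a double bond to N5 and a single bond to O9. N5 carries a methyl group of its own, and O9 is joined to an aryl ring through C8.

What does that ring look like around C8? It is a benzene ring, and C8 is one of its six carbons. Both ring carbons next to C8 carry hydrogen. A furan ring stands meta to C8, joined through the furan carbon next to the furan oxygen.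

What is the molecule on the right? It is an amide and an isomer of the imidate. C2 carries its methyl group, a double bond to O9 and a single bond to N5. N5 has three single bonds: to C2, to its methyl carbon and to the ring carbon C8. O9 is bonded to C2 alone.

Which bond is new on the product side, and which is gone? C8-N5 forms and C8-O9 breaks. The ring carbon C8 passes from O9 to N5.

What becomes of the bonds at C2? O9-C2 rises to a double bond, and C2-N5 drops to a single bond.

Electronic energies in the gas phase are used throughout; by reaction energy is meant the difference between the reactant and the product, each at its lowest located minimum; one set of geometries, optimised at B3LYP-D3(BJ)/def2-SVP, serves both levels.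

The reaction energy of this step is -21.3 kcal/mol at B3LYP-D3(BJ)/def2-SVP, -21.2 kcal/mol at B3LYP-D3(BJ)/def2-TZVP: the reaction energy shifts by +0.1 kcal/mol.

Among the 151 steps counted for this class, the same change of level shifts the reaction energy by +1.0 kcal/mol in the median, by +0.2 kcal/mol to +1.6 kcal/mol in eight of ten; this step is among those counted and lies under that span.

As to a further step of the class, the reaction energy at B3LYP-D3(BJ)/def2-TZVP is estimated as the one at B3LYP-D3(BJ)/def2-SVP plus 1.0 kcal/mol, with a margin of 0.8 kcal/mol (how far the span above reaches from its median); the margin is on the shift between the two levels alone, not on how accurate either level is.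

This step by the rule: -21.3 kcal/mol plus 1.0 kcal/mol comes to -20.3 kcal/mol, against -21.2 kcal/mol at B3LYP-D3(BJ)/def2-TZVP, a gap of 0.9 kcal/mol, outside the margin.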